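In `CC(=O)[N-:7][N+:1](C)=[CH2:3].CCC[CH:4]=[CH2:9]>>CCC[C@H:4]1[CH2:3][N:1](C)[N:7](C(C)=O)[CH2:9]1`, C3-C4 forms and N7-C9 forms, while C3-N1 drops to a single bond and C4-C9 drops to a single bond. As drawn, from left to right, this step is a 1,3-dipolar cycloaddition of an azomethine imine to an alkene. The azomethine imine `[CH2:3]=[N+:1](C)[N-:7]C(C)=O` has a reacting chain of three heavy atoms: C3, N1 and N7. C3 is a methylene end, doubly bonded to N1 as drawn. N1 carries a methyl group and the formal positive charge, and N7 carries an acetyl group and the formal negative charge. The alkene `[CH2:9]=[CH:4]CCC` is terminal: C9 is its methylene end, and C4 carries one hydrogen and a propyl group. The product `CCC[C@H:4]1[CH2:3][N:1](C)[N:7](C(C)=O)[CH2:9]1` has a saturated five-membered ring of three carbons and two nitrogens, in the sequence C3, N1, N7, C9, C4. It carries no formal charge. C4 is a stereocentre with the configuration drawn, bonded to C3, C9, the propyl group and a hydrogen. The transition state of this step is exo, with propyl as the reference group. A solvent model enters by single points alone, on the geometries optimised in the gas phase; one level serves throughout, B3LYP-D3(BJ)/def2-SVP, and the energies are electronic; every barrier is taken from the separated molecules. For this step a barrier of 7.3 kcal/mol in the gas phase stands beside one of 9.0 kcal/mol in a conductor-like polarizable continuum model of acetonitrile, a shift of +1.7 kcal/mol with the change of medium. Among the steps counted for the class, 221 in all, the barrier shifts by a median of +3.0 kcal/mol, in eight of ten steps by +1.4 kcal/mol to +5.1 kcal/mol; this step belongs to those counted and lies within that span. Where a further step of this class comes in, its barrier in the gas phase plus 3.0 kcal/mol stands for the one in the conductor-like model of acetonitrile, plus or minus 2.1 kcal/mol, the farthest that the span runs from its median; the margin speaks of the shift alone and leaves open whether the continuum model is right; more than half of the median shift is margin here (2.1 kcal/mol of 3.0 kcal/mol): the direction carries to a further step, the size much less so. With this step's own numbers the rule reads 7.3 kcal/mol plus 3.0 kcal/mol, or 10.3 kcal/mol, beside 9.0 kcal/mol computed in the conductor-like model of acetonitrile; the two lie 1.3 kcal/mol apart, inside the margin; without the 3.0 kcal/mol of the rule the gap is 1.7 kcal/mol.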